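The forecaster could see the two structures, the bonds that change, the level and the medium; it could see no number of the calculation. The reaction as drawn is `CN=[C:7]=[N:5]C.Fc1cc(F)cc([C:9](=[O:2])[OH:3])c1>>C/N=[C:7](/[NH:5]C)[O:2][C:9](c1cc(F)cc(F)c1)=[O:3]`. The step drawn here, read from left to right, is an addition of a carboxylic acid to a carbodiimide over a ring of six, giving the O-acylisourea. Partner A is `CN=[C:7]=[N:5]C`, which bears N5 and C7, and partner B is `[O:2]=[C:9]([OH:3])c1cc(F)cc(F)c1`, which bears O2, O3, H3 and C9. In the drawing, O2 is the doubly bonded oxygen of the carboxyl group, O3 is the oxygen that carries H3, and C7 stands between two nitrogens, one of them N5. N5-H3 and C7-O2 form, while O3-H3 breaks. N5-C7 drops to a single bond, O2-C9 drops to a single bond, and C9-O3 rises to a double bond.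

The forecaster reasoned that O2 would attack C7 as the nucleophile while H3 passed from O3 to N5. It thought that C7 should be strongly electrophilic between its two nitrogens. It pictured a relaxed cyclic transition state in which both events could proceed together. The forecaster reasoned that the two ring fluorines would pull electron density out of the carboxyl group. It expected H3 to be released more readily and O2 to be a somewhat weaker nucleophile. It judged that the small methyl groups would keep N5 a competent proton acceptor and C7 accessible. Organising two molecules into one cyclic arrangement should add an entropic cost in the gas phase to the electronic barrier. From all this the forecaster inferred a definite free-energy barrier above the separated molecules. It expected the proton transfer to trail the attack of O2 on C7. H3 should therefore stand nearer O3 than N5 at the transition state, with N5-H3 the longer of the two distances. The forecaster expected the transition state to sit centrally between reactant and product.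

The level is PBE0-D3(BJ)/def2-TZVP//B3LYP-D3(BJ)/def2-SVP in the gas phase and the energies are given in free energy (harmonic, 1 atm), unless something else is named; a barrier is counted from the separated molecules. The barrier in free energy (harmonic, 1 atm) above the separated molecules in the gas phase, always with the saddle point and the minima on both sides as optimised at B3LYP-D3(BJ)/def2-SVP, comes to 9.6 kcal/mol at B3LYP-D3(BJ)/def2-SVP, 10.5 kcal/mol at B3LYP-D3(BJ)/6-31G(d), 15.5 kcal/mol at M06-2X/6-311+G(d,p), 11.9 kcal/mol at ωB97X-D/def2-SVP and 13.5 kcal/mol at PBE0-D3(BJ)/def2-TZVP. The blind forecast of 22.0 kcal/mol for the barrier in free energy (harmonic, 1 atm) above the separated molecules at PBE0-D3(BJ)/def2-TZVP//B3LYP-D3(BJ)/def2-SVP in the gas phase came out 8.5 kcal/mol too high. The step as a whole comes to a -4.1 kcal/mol reaction energy in free energy (harmonic, 1 atm) between the separate, relaxed molecules of the two sides at PBE0-D3(BJ)/def2-TZVP//B3LYP-D3(BJ)/def2-SVP in the gas phase. Taking the saddle point apart into its two partners gives a view of what the climb is made of. The electronic distortion energy of partner A at B3LYP-D3(BJ)/def2-SVP in the gas phase, 14.1 kcal/mol, is smaller than that of partner B, 48.1 kcal/mol. Against that stands an electronic interaction energy of -63.4 kcal/mol between the two distorted partners at the transition state at B3LYP-D3(BJ)/def2-SVP in the gas phase.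

Now the geometry of the saddle point. Where the proton arrives, the path ends at an N5-H3 distance of 1.02 Å at the product end of the path and passes through an N5-H3 distance of 1.13 Å at the transition state. The forecast of 1.28 Å for N5-H3 came out 0.15 Å too long. Where the proton leaves, the path starts from an O3-H3 distance of 1.01 Å at the reactant end of the path and reaches an O3-H3 distance of 1.40 Å at the transition state. The forecast of 1.18 Å for O3-H3 came out 0.22 Å too short. Then comes C7-O2, with a C7-O2 distance of 2.13 Å and a C7-O2 distance of 1.42 Å at the product end of the path.

The same structure can be read through its bonding. Bond orders are Wiberg bond orders in the IAO basis and charges are IAO charges, at B3LYP-D3(BJ)/def2-SVP. The optimised saddle point has a bond order of 0.59 for N5-H3 at the transition state, a bond order of 0.27 for O3-H3 and a bond order of 0.21 for C7-O2. Around the carboxyl carbon and the central carbon it has a bond order of 1.43 for C9-O3, a bond order of 1.45 for O2-C9 and a bond order of 1.49 for N5-C7. Along the path the bonds change in one stage. As for the sequence, along the path O3-H3 changes before C7-O2. N5-H3 has made 64% of its change in bond order at the transition state, and O3-H3 has made 65% of its change in bond order. C7-O2 has made 23% of its change in bond order. The forecast that the proton transfer would trail the attack of O2 on C7 does not hold: the proton transfer leads. The three forming and breaking bonds have made 51% of their change in bond order on average. The blind forecast that the transition state would be central holds: the transition state is central.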